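`[n:8]1c([c:6]([c:4](-[c:3]2[cH:5]cc(N(C)C)cc2)[n:1]1-[c:2]1[c:9]([CH3:11])cc(C)c[cH:7]1)C(OCC)=O)C`

The groups beside N1-C2 come first in this case, a pyrazole ester whose N1 carries a dimethylphenyl ring and whose C4 carries a dimethylaminophenyl ring: `[n:8]1c([c:6]([c:4](-[c:3]2[cH:5]cc(N(C)C)cc2)[n:1]1-[c:2]1[c:9]([CH3:11])cc(C)c[cH:7]1)C(OCC)=O)C` Next to the axis, C9 bears a methyl group, C7 bears a hydrogen, C4 bears an aryl ring and N8 is bare. No bond forms or breaks: this is a turn about the bond between two aromatic rings, through the flat form. Going through the plane brings C4 past C7 and N8 past C9. The energies and geometries were taken from OrbMol v2, which is a neural network potential.

The forecaster read each side of the axis as one large and one small flank, and reasoned that the cheap passage paired the small flank of each partner with the large flank of the other, leaving methyl against aryl as a far worse route. The forecaster placed the main cost in H7 pressing on the ipso carbon C3, with the ring on C4 held upright against the pyrazole and presenting its face, while the ester on C6 buttressed that ring and stopped it from bending away. The methyl on C9 against N8 was counted as a lesser penalty, partly eased by a weak attraction between methyl hydrogens and the lone pair. Splaying of the exocyclic bonds of the five-membered ring and in-plane bending of N1-C2 were taken to relieve more of the cost, and some conjugation gained in the flat form was taken to offset it. On these grounds the forecaster settled on a moderate barrier, below that of a comparable biphenyl. For the start, the forecaster pictured the rings well twisted yet short of perpendicular, with a slight stacking contact between the dimethylphenyl ring and the neighbouring aryl.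

The potential approximates ωB97M-V in def2-TZVPD. The calculated path runs as follows. The twist of one ring against the other goes from about 65° at the outset to 0° at the top and to about 65° at the finish. On the twist at the start the forecaster offered 71°, which is about 6° too wide. At the top the torsion angle C4-N1-C2-C9 comes to 180°. Where C4 passes C7, C3···H7 closes to 2.20 Å at the top, and on the edge where N8 faces C9, the closest contact at the top is N8···H11 at 2.49 Å. A turn about C4-C3 comes with the motion. At the outset N1-C2 is 1.43 Å, at the top 1.44 Å, at the finish 1.43 Å, and the angle N1-C2-C7 stays at 119° throughout.

Energies are gas-phase electronic energy, counted from the first minimum. The passage requires a 9.3 kcal/mol barrier. The path started from one starting conformer. For the barrier the guess came to 7.5 kcal/mol, 1.8 kcal/mol too low. The end lies at 0.1 kcal/mol against the start, which counts as level. The passage with C4 facing C9 was not computed.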